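In `Cc1cc(-c2ccc([N+](=O)[O-])cc2)c[c:7]([N:5]=[N+:1]=[N-:6])[n:8]1>>Cc1cc(-c2ccc([N+](=O)[O-])cc2)c[c:7]2[n:5][n:1][n:6][n:8]12`, N8 has C7 on one side and the methyl-bearing ring carbon on the other, and C7 carries the azide chain through N5. The reactant has a six-membered pyridine ring, and a nitrophenyl group stands on the ring carbon opposite N8. The chain ends at N6, and N8-N6 forms. The product carries a new five-membered ring fused to the six-membered one. The step drawn here, read from left to right, is an azide-tetrazole ring closure.

The forecaster reasoned that the azide must bend and that the lone pair on N8 must align with N6. It expected the methyl group to ease the closure slightly by raising the nucleophilicity of N8. The forecaster thought the nitrophenyl group would counteract this a little by stabilising the azide form. The forecaster concluded that the net effect of the substituents on the barrier would be small. For the overall step, the new bond and the new ring were expected to outweigh what the azide form gives up. The forecaster expected the product to lie below the reactant by a margin that the aryl group would narrow.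

Unless something else is named, an energy here is an electronic energy at ωB97M-V/def2-TZVP on geometries from B3LYP-D3(BJ)/def2-SVP in the gas phase and a barrier is counted from the reactant at its lowest located minimum. The calculation places the saddle point at a barrier of 19.8 kcal/mol at ωB97M-V/def2-TZVP//B3LYP-D3(BJ)/def2-SVP in the gas phase, in electronic energy, above the reactant at its lowest located minimum. The blind forecast of 22.0 kcal/mol for the barrier in electronic energy above the reactant at its lowest located minimum at ωB97M-V/def2-TZVP//B3LYP-D3(BJ)/def2-SVP in the gas phase was 2.2 kcal/mol too high. The minimum at the reactant end of the path is a starting point of its own, and from there the climb comes to a barrier of 19.8 kcal/mol at ωB97M-V/def2-TZVP//B3LYP-D3(BJ)/def2-SVP in the gas phase, in electronic energy, above the minimum at the reactant end of the path.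

The same geometries can carry other levels. The barrier in electronic energy above the reactant at its lowest located minimum in the gas phase, always with the saddle point and the minima on both sides as optimised at B3LYP-D3(BJ)/def2-SVP, comes to 20.0 kcal/mol at B3LYP-D3(BJ)/def2-SVP, 22.1 kcal/mol at M06-2X/6-311+G(d,p), 20.5 kcal/mol at ωB97X-D/6-311+G(d,p), 21.4 kcal/mol at ωB97X-D/def2-SVP and 19.8 kcal/mol at ωB97M-V/def2-TZVP. Three shifts relate these values to the level of the geometries. From B3LYP-D3(BJ)/def2-SVP to M06-2X/6-311+G(d,p)//B3LYP-D3(BJ)/def2-SVP the barrier, counted from the reactant at its lowest located minimum, rises by 2.1 kcal/mol; both barriers are in electronic energy in the gas phase. Next, from B3LYP-D3(BJ)/def2-SVP to ωB97X-D/6-311+G(d,p)//B3LYP-D3(BJ)/def2-SVP the barrier, counted from the reactant at its lowest located minimum, moves by 0.5 kcal/mol: the two values count as about the same; both barriers are in electronic energy in the gas phase. In the third comparison, from B3LYP-D3(BJ)/def2-SVP to ωB97X-D/def2-SVP//B3LYP-D3(BJ)/def2-SVP the barrier, counted from the reactant at its lowest located minimum, rises by 1.4 kcal/mol; both barriers are in electronic energy in the gas phase.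

The continuum models come last. Going from the gas phase to a conductor-like polarizable continuum model of acetonitrile at B3LYP-D3(BJ)/def2-SVP, in electronic energy, lowers the barrier, counted from the reactant at its lowest located minimum, by 1.5 kcal/mol. With the second model of that solvent, going from the gas phase to the SMD (solvation model based on density) continuum model of acetonitrile at B3LYP-D3(BJ)/def2-SVP, in electronic energy, lowers the barrier, counted from the reactant at its lowest located minimum, by 2.3 kcal/mol. For the other solvent, going from the gas phase to a conductor-like polarizable continuum model of toluene at B3LYP-D3(BJ)/def2-SVP, in electronic energy, moves the barrier, counted from the reactant at its lowest located minimum, by 0.8 kcal/mol: the two values count as about the same. Then, going from the gas phase to the SMD (solvation model based on density) continuum model of toluene at B3LYP-D3(BJ)/def2-SVP, in electronic energy, lowers the barrier, counted from the reactant at its lowest located minimum, by 1.4 kcal/mol.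

The path ends at the product. The step has a reaction energy of -5.2 kcal/mol at ωB97M-V/def2-TZVP//B3LYP-D3(BJ)/def2-SVP in the gas phase, in electronic energy, between the minima at the two ends of the path. It also has a reaction energy of -5.2 kcal/mol at ωB97M-V/def2-TZVP//B3LYP-D3(BJ)/def2-SVP in the gas phase, in electronic energy, between the reactant and the product, each at its lowest located minimum. The closure shows a reaction energy of -0.1 kcal/mol at B3LYP-D3(BJ)/def2-SVP in the gas phase, in electronic energy, between the minima at the two ends of the path. The blind forecast of -5.0 kcal/mol for the reaction energy in electronic energy between the reactant and the product, each at its lowest located minimum at ωB97M-V/def2-TZVP//B3LYP-D3(BJ)/def2-SVP in the gas phase was 0.2 kcal/mol too high, which counts as a hit.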